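Bonds to break and make, by atom label, in this step: `CCCC[c:6]1[n:3][n:2][n:8](C)[n:9]1>>CCCC[C:6]#[N+:9][N-:8]C.[N:3]#[N:2]`. As drawn, from left to right, this step is a loss of dinitrogen from a 2,5-disubstituted tetrazole to a nitrile imine.

The reactant is a tetrazole: a five-membered ring of one carbon and four nitrogens, running C6, N3, N2, N8, N9 and back to C6. C6 is the one ring carbon. It carries a straight butyl chain, four carbons long, and its ring neighbours are N3 and N9. N8 carries a methyl group and has N2 and N9 as ring neighbours. N2, N3 and N9 carry no substituent; each is bonded to its two ring neighbours and nothing else.

Two bonds break, C6-N3 and N8-N2, and no bond forms between atoms that are apart in the reactant. Each of these two bonds ends on the pair N2 and N3, so the ring is cut at two places into two pieces: a two-atom piece, N2 and N3, and a three-atom piece, C6, N9 and N8, which keeps both substituents. One molecule gives two, and neither the butyl chain nor the methyl group has a bond that changes.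

What is new in the products: no ring is left. N2 and N3 are joined by the triple bond of dinitrogen and bear nothing else. In the open chain, C6 bears the butyl chain and a triple bond to N9; N9 bears a positive formal charge and is bonded to N8; N8 bears the methyl group and a negative formal charge.

In this class one molecule passes through the saddle point; level, geometries and harmonic frequencies: B3LYP-D3(BJ)/def2-SVP, gas phase; both barriers count from the reactant at its lowest located minimum. Zero-point energy is what a molecule's vibrations keep at absolute zero; a barrier takes in its change from starting point to saddle point. The barrier goes from 44.0 kcal/mol in electronic energy to 40.2 kcal/mol with zero-point energy: by -3.8 kcal/mol. Four in five of 197 counted reactions of the class show a correction from -3.9 kcal/mol to -3.6 kcal/mol, median -3.7 kcal/mol. Taking 3.7 kcal/mol off the electronic barrier of each of these reactions gave the one with zero-point energy to within 0.2 kcal/mol in at least four cases in five: the margin to keep. For this reaction the median correction gives 40.3 kcal/mol, the computed barrier 40.2 kcal/mol: a gap of 0.1 kcal/mol, inside the margin.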